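Two bonds have to be made in `[CH2:9]=[NH+:8][CH2-:6].N#CC[C:5]1=[CH:2]CCCC1>>N#CC[C@:5]12CCCC[C@H:2]1[CH2:6][NH:8][CH2:9]2`: C9-C5 and C6-C2. Nothing has to be broken outright; C9-N8 drops to a single bond, and C5-C2 drops to a single bond.

Take the left-hand molecule, `[CH2:9]=[NH+:8][CH2-:6]`. It is a chain of three heavy atoms: C9 is a methylene end joined by a double bond to N8, and N8 is joined by a single bond to C6, another methylene end. N8 bears one hydrogen and the formal positive charge, and C6 bears the formal negative charge. The right-hand molecule, `N#CC[C:5]1=[CH:2]CCCC1`, is a six-membered carbon ring with one double bond, between C5 and C2. C5 has no hydrogen and carries the cyanomethyl group, and C2 carries one hydrogen. The cyano group is drawn alike on both sides of the arrow.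

The product, `N#CC[C@:5]12CCCC[C@H:2]1[CH2:6][NH:8][CH2:9]2`, has a new five-membered ring holding the nitrogen, fused to the old six-membered ring. C5 and C2 are the two atoms shared by the two rings. C5 ends as a carbon with four bonds to carbon, and C2 keeps its hydrogen. The two formal charges of the left-hand molecule are gone, and N8 is a neutral amine nitrogen with its hydrogen in place. What the drawing leaves open is the path between these structures.

As drawn, from left to right, this step is a 1,3-dipolar cycloaddition of an azomethine ylide to an alkene. The group on the reacting carbon of the ring sits under the dipole's middle atom, and the ring that holds the reacting double bond points away from that atom.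

Before any number, the level is B3LYP-D3(BJ)/def2-SVP in the gas phase, the energies are given in electronic energy and a barrier is counted from the complex of the two partners, unless something else is named. Charges are IAO charges and bond orders are Wiberg bond orders in the IAO basis.

The atoms to watch are C9 and C5, and C6 and C2, the pairs that carry the two new bonds: once 25% of the stretch of the path in which the bonds change lies behind, the electronic energy at B3LYP-D3(BJ)/def2-SVP in the gas phase has come to 5.2 kcal/mol above the complex of the two partners; C9-C5 measures 2.58 Å (bond order 0.15), C6-C2 measures 2.62 Å (0.16).

Where does the transition state lie? The transition state is reached at 37% of the stretch of the path in which the bonds change.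

How high is it? In the calculation the climb to it comes out as a 6.1 kcal/mol barrier in electronic energy above the complex of the two partners at B3LYP-D3(BJ)/def2-SVP in the gas phase, and beside that stands a 7.6 kcal/mol barrier in electronic energy above the complex of the two partners at ωB97M-V/def2-TZVP//B3LYP-D3(BJ)/def2-SVP in the gas phase.

How far have the bond changes come at that point? Judged by how far the bond changes have come at the transition state, 27% on average (under 40% early, over 60% late), the transition state is early; the per cent of the stretch says where it lies on the way, which is another measure. The path has a single stage.

Back to C9-C5 and C6-C2, the two new bonds: once 74% of the stretch of the path in which the bonds change lies behind, the electronic energy at B3LYP-D3(BJ)/def2-SVP in the gas phase has come to 15.1 kcal/mol below the complex of the two partners; C9-C5 measures 1.94 Å (bond order 0.76), C6-C2 measures 2.00 Å (0.77).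

The point at 74% of that stretch is not the path's end: its energy stands 39.3 kcal/mol above the minimum at the product end of the path. The calculation gives a -54.4 kcal/mol reaction energy in electronic energy between the minima at the two ends of the path at B3LYP-D3(BJ)/def2-SVP in the gas phase. B3LYP-D3(BJ)/def2-SVP puts this step's reaction energy too high: on the same geometries ωB97M-V/def2-TZVP gives -63.1 kcal/mol.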